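In `CC(=O)[C:7]#[N+:5][O-:9]` an acetyl group sits on C7, which is joined to N5, and N5 bears the terminal oxygen O9. In `C[C:1]1=[CH:2]C1` the ring carbon C1 carries a methyl group and C2 a hydrogen; both belong to a ring of three carbon atoms. To reach `CC(=O)[C:7]1=[N:5][O:9][C@:1]2(C)C[C@H:2]12` the bonds C7-C2 and O9-C1 form, C7-N5 drops from a triple to a double bond, and C2-C1 drops to a single bond. At the transition state the reacting atoms make a ring of five.

The forecaster reasoned that bending the two alkene carbons of the small ring toward their product geometry would cost almost nothing. It reasoned that the acetyl group should pull electron density from C7 and strengthen the interaction with the filled orbital of the alkene. The methyl group and the small ring were expected to get in the way very little, so the barrier should come out small. For the reaction energy the forecaster argued that trading two pi bonds for two sigma bonds should release a great deal of energy. It thought that opening the double bond of the three-membered ring would add to this release, and that the fused bicycle and a loss of conjugation with the acetyl group would take back only a part, though it was mistaken to assume that loss, since the acetyl group stays conjugated with the C7-N5 double bond in the product.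

A convention comes before any energy: what follows is electronic energy at ωB97M-V/def2-TZVP on geometries from B3LYP-D3(BJ)/def2-SVP in the gas phase wherever nothing else is named, with each barrier counted from the separated molecules. The saddle point then lies at a barrier of 7.2 kcal/mol in electronic energy above the separated molecules at ωB97M-V/def2-TZVP//B3LYP-D3(BJ)/def2-SVP in the gas phase. The blind forecast of 7.0 kcal/mol for the barrier in electronic energy above the separated molecules at ωB97M-V/def2-TZVP//B3LYP-D3(BJ)/def2-SVP in the gas phase was 0.2 kcal/mol too low, which counts as a hit. On the energy of the whole step, the blind forecast of -62.0 kcal/mol for the reaction energy in electronic energy between the separate, relaxed molecules of the two sides at ωB97M-V/def2-TZVP//B3LYP-D3(BJ)/def2-SVP in the gas phase was 17.4 kcal/mol too high.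

The same saddle point carries other numbers when the kind of energy changes. Zero-point energy is the vibrational energy that a molecule keeps even in its lowest vibrational state. With that term included, going from electronic energy to electronic energy with zero-point energy at B3LYP-D3(BJ)/def2-SVP in the gas phase moves the barrier, counted from the separated molecules, by 0.6 kcal/mol, which counts as about the same. For the thermal correction that comes next, going from electronic energy to enthalpy at B3LYP-D3(BJ)/def2-SVP in the gas phase moves the barrier, counted from the separated molecules, by 0.2 kcal/mol, which counts as about the same. The free energy is another matter: going from electronic energy to free energy (harmonic, 1 atm) at B3LYP-D3(BJ)/def2-SVP in the gas phase raises the barrier, counted from the separated molecules, by 12.8 kcal/mol. The calculation arrives at a barrier of 20.0 kcal/mol in free energy (harmonic, 1 atm) above the separated molecules at ωB97M-V/def2-TZVP//B3LYP-D3(BJ)/def2-SVP in the gas phase. Treating the low modes differently leads to a barrier of 20.4 kcal/mol in free energy (low modes after Grimme, 1 atm) above the separated molecules at ωB97M-V/def2-TZVP//B3LYP-D3(BJ)/def2-SVP in the gas phase, and changing the standard state as well leads to a barrier of 18.5 kcal/mol in free energy (low modes after Grimme, 1 M) above the separated molecules at ωB97M-V/def2-TZVP//B3LYP-D3(BJ)/def2-SVP in the gas phase.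

The starting point of the count remains. The two partners form a complex on their way to the saddle point, and from that zero the climb is a barrier of 10.8 kcal/mol in electronic energy above the complex of the two partners at ωB97M-V/def2-TZVP//B3LYP-D3(BJ)/def2-SVP in the gas phase.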